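The ring of atoms in which the bonds change, six atoms at the saddle point, belongs to this reaction: `[NH:4]=[CH2:7].C[CH2:3][C:1](C)(C)[NH2:9]>>C[C:1](C)=[NH:9].C[CH2:3][CH2:7][NH2:4]`. In this step, as in every member of its class, a carbon-carbon bond forms, a hydrogen-nitrogen bond forms, a carbon-carbon bond breaks, a hydrogen-nitrogen bond breaks, a carbon-nitrogen single bond becomes a double bond and a carbon-nitrogen double bond becomes a single bond; the members are steps that start from two molecules, all from a public data set and recomputed here. Of a structure only the changing bonds, and which of them have an atom in common, decide on membership; 10 non-hydrogen atoms is the largest member's size. The atoms of that ring at the saddle point, in sequence, are C1, C3, C7, N4, H9 and N9. One partner, `[NH:4]=[CH2:7]`, is methanimine: C7 bears two hydrogens and N4 bears one. The other partner, `C[CH2:3][C:1](C)(C)[NH2:9]`, is a primary amine whose nitrogen N9 stands on a tertiary carbon: C1 bears two methyl groups, the methylene carbon C3 and N9. C3 bears a methyl group and two hydrogens, and N9 bears H9 and a second hydrogen. Of the carbon-carbon bonds, C3-C1 breaks and C7-C3 forms. Of the bonds to H9, H9-N9 breaks and N4-H9 forms. C1-N9 rises to a double bond, and C7-N4 drops to a single bond. The products are propylamine, `C[CH2:3][CH2:7][NH2:4]`, whose C7 now bears C3 and whose N4 bears the former H9 and one further hydrogen, and acetone imine, `C[C:1](C)=[NH:9]`, whose C1 bears two methyl groups and whose N9 bears one hydrogen. The two barriers told here count from the separated molecules; in this class two molecules meet at the saddle point; all at B3LYP-D3(BJ)/def2-SVP, geometries and harmonic frequencies too, as ideal gases at 298.15 K and 1 atm each. The Gibbs free energy of activation is the electronic barrier plus the changes in zero-point energy and thermal enthalpy, plus the entropy term, which is minus the temperature times the change in entropy. +9.4 kcal/mol: that is the correction of this step, whose barrier is 60.4 kcal/mol in electronic energy and 69.8 kcal/mol in free energy. +11.5 kcal/mol is the entropy term by itself: where two molecules moved and turned freely, one unit does so at the saddle point, and the rest has become vibration. In the 91 steps counted for this class the median correction is +10.5 kcal/mol, four in five from +8.4 kcal/mol to +11.7 kcal/mol; this step's correction lies inside that range. To estimate a further step of this class, add 10.5 kcal/mol to its electronic barrier and expect to be within 2.1 kcal/mol, as for at least four in five counted steps. Tried on this step: 60.4 kcal/mol and 10.5 kcal/mol add up to 70.9 kcal/mol; the calculation gives 69.8 kcal/mol: 1.1 kcal/mol off, inside the margin. This step's electronic barrier is better taken from ωB97M-V/def2-TZVP, which on the same geometries gives 73.5 kcal/mol.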